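Take the bonds that have to be made and broken, and read them off the labels in `N#CC[C@@H:9]([CH:2]=[CH2:7])[O:6][C:3]#[N:1]>>N#CC/[CH:9]=[CH:2]/[CH2:7][N:1]=[C:3]=[O:6]`. N1-C7 has to form, and O6-C9 has to break. As drawn, from left to right, this step is a [3,3]-sigmatropic rearrangement of an allylic cyanate or thiocyanate to an isocyanate or isothiocyanate.

What do you have on the left? An open chain with one stereocentre, C9. That carbon bears a hydrogen, O6, the vinyl group made of C2 and C7, and a cyanomethyl group whose cyano group ends the chain. O6 links C9 to C3, and C3 is joined to N1 by a triple bond, so the cyanate unit hangs on C9 through oxygen. C7 is the methylene end of the vinyl group, with two hydrogens, and N1 is the end atom of the cyanate unit, bonded only to C3. Those two end atoms are the pair that the new bond N1-C7 has to join.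

Where do the other changes lie? Four further bonds change their order. C3-O6 rises to a double bond, C9-C2 rises to a double bond, N1-C3 drops from a triple to a double bond, and C2-C7 drops to a single bond. How do the reacting atoms stand at the saddle point? They form a ring of six atoms there: N1, C3, O6, C9, C2 and C7.

And what is new on the right? N1 now sits on the methylene carbon C7, C3 stands between N1 and O6 in an isocyanate group, and C9 and C2 share a trans double bond, with the stereocentre gone. The cyanomethyl group stays on C9, its cyano group untouched.

Gas phase, electronic energies, barriers from the reactant at its lowest located minimum; the geometries come from B3LYP-D3(BJ)/def2-SVP. This step's barrier reads 14.0 kcal/mol at B3LYP-D3(BJ)/def2-SVP and 12.0 kcal/mol at B3LYP-D3(BJ)/def2-TZVP, a move by -2.0 kcal/mol. The class's own record, 165 steps computed alike: a median move of -2.1 kcal/mol, eight of ten from -2.6 kcal/mol to -0.8 kcal/mol: this step lies inside that span. A next step of this class computed alike: its barrier at B3LYP-D3(BJ)/def2-SVP plus the class's median, give or take 1.3 kcal/mol, is what to expect at B3LYP-D3(BJ)/def2-TZVP: it held in eight of ten or more of these steps. Held against this step: the sum, 11.9 kcal/mol, lies 0.1 kcal/mol from the barrier at B3LYP-D3(BJ)/def2-TZVP, 12.0 kcal/mol: inside the allowance.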